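`COc1ccc([C:9](=O)[O:5]/[C:8](C)=[N:6]/C)cc1>>COc1ccc([C:9](=O)[N:6](C)[C:8](C)=[O:5])cc1`

`C/[N:6]=[C:8](\C)[O:5][C:9](=O)c1ccccc1Cl>>C[N:6]([C:8](C)=[O:5])[C:9](=O)c1ccccc1Cl`

The two reactions drawn here belong to one class: read from left to right, each is a Mumm rearrangement.

Both reactions share one reacting core. N6 carries a methyl group and is double-bonded to C8; C8 carries a second methyl group and is singly bonded to O5; O5 is bonded in turn to C9, the carbon of an aroyl carbonyl group. Each starting molecule is an isoimide, with O5 bridging C8 and C9. The bond changes are the same in the 4-methoxyphenyl member and the 2-chlorophenyl member: N6-C9 forms and O5-C9 breaks, so the aroyl group is bound through nitrogen in the product. In the same step, C8-O5 rises to a double bond and C8-N6 drops to a single bond. The carbonyl oxygen on C9 stays bonded to C9 throughout. The one group that differs is the aryl ring on C9, an atom that gains one bond and loses another. In the 4-methoxyphenyl member this ring bears a methoxy group at the position opposite the ring carbon joined to C9. In the 2-chlorophenyl member it bears a chlorine atom on the ring carbon next to that point of attachment. Each product is an imide: N6 carries its methyl group, an acetyl group made up of C8 and O5 with the second methyl group, and the aroyl group of C9.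

Gaps of 1.0 kcal/mol or less are left uncalled; every barrier below is an electronic energy in the gas phase; for either member a barrier is the height above the reactant at its lowest located minimum; the energies at both levels rest on the geometries optimised at B3LYP-D3(BJ)/def2-SVP.

The barriers at B3LYP-D3(BJ)/def2-SVP are 21.9 kcal/mol for the 4-methoxyphenyl member and 17.3 kcal/mol for the 2-chlorophenyl member: the two lie 4.6 kcal/mol apart, and the 2-chlorophenyl member has the lower barrier.

At ωB97M-V/def2-TZVP the calculation gives 23.0 kcal/mol for the 4-methoxyphenyl member and 18.3 kcal/mol for the 2-chlorophenyl member; the gap is 4.7 kcal/mol, and the lower barrier is the 2-chlorophenyl member's.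

Between B3LYP-D3(BJ)/def2-SVP and ωB97M-V/def2-TZVP the two barriers move by +1.1 kcal/mol (the 4-methoxyphenyl member) and +1.0 kcal/mol (the 2-chlorophenyl member); the gap between the two, counted as the 2-chlorophenyl member's barrier less the 4-methoxyphenyl member's, changes from -4.6 kcal/mol to -4.7 kcal/mol, by 0.1 kcal/mol.

With 136 pairs of 109 reactions of this class counted, a barrier's move has a median size of 1.9 kcal/mol, a gap's move one of 0.5 kcal/mol, and eight of ten gaps move by no more than 0.9 kcal/mol; where the gap is called at B3LYP-D3(BJ)/def2-SVP, in 70 pairs, the order holds at ωB97M-V/def2-TZVP in 63, turns in none and is too close to call in 7; this pair is among those counted.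

As for a further pair of this class, the estimate of the gap at ωB97M-V/def2-TZVP is the gap at B3LYP-D3(BJ)/def2-SVP, to within 0.9 kcal/mol in eight cases of ten; a barrier by itself moves by 1.9 kcal/mol in the median, at least twice as far as a gap (0.5 kcal/mol); these numbers are on the change of level alone, not on how true either level is.

The gap of this pair moves by 0.1 kcal/mol, which lies within the 0.9 kcal/mol that covers eight cases of ten; the 2-chlorophenyl member has the lower barrier at B3LYP-D3(BJ)/def2-SVP and at ωB97M-V/def2-TZVP alike: the order holds.

How often such an estimate holds was counted on some computed cases of the class; for further cases it may hold less often.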